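What does exchanging the side chain of the alkyne do to the barrier and the transition state of the cycloaddition `CC[N+:9](=[CH2:8])[O-:7].FC(F)(F)OC[C:6]#[CH:3]>>CC[N:9]1[CH2:8][CH:3]=[C:6](COC(F)(F)F)[O:7]1`?

As drawn, the nitrone `[CH2:8]=[N+:9]([O-:7])CC` offers its methylene end C8, double-bonded to N9, and its oxygen O7, and N9 also bears the ethyl group. The alkyne `[CH:3]#[C:6]COC(F)(F)F` has a hydrogen on its terminal carbon C3 and a methylene on its internal carbon C6, and that methylene carries the trifluoromethoxy group. In the other member, `[CH:3]#[C:6]CCOC`, C6 carries a chain of two methylenes ending in a methoxy group. Two bonds form, C8-C3 and O7-C6, and the product `CC[N:9]1[CH2:8][CH:3]=[C:6](COC(F)(F)F)[O:7]1` has a five-membered ring. The atom next to C6 is a methylene in both members, and the change lies beyond it.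

The forecaster reasoned that each side chain would act on the triple bond through its saturated carbons. The forecaster expected the trifluoromethoxy group to pull density out of the alkyne and lower its empty orbitals. The filled orbital of the nitrone should then interact more tightly with that empty orbital. The methoxymethyl chain was thought to be a weaker acceptor one carbon further from C6. The trifluoromethoxy member should thus have the lower barrier. The forecaster judged an effect across one saturated carbon to be real but not large, and it expected a gap to match.

Unless something else is named, barriers are counted from the separated molecules and given in electronic energy, in the gas phase, at ωB97M-V/def2-TZVP//B3LYP-D3(BJ)/def2-SVP. The blind forecast that the trifluoromethoxy member would have the lower barrier holds: the barrier in electronic energy above the separated molecules at ωB97M-V/def2-TZVP//B3LYP-D3(BJ)/def2-SVP in the gas phase for the trifluoromethoxy member, 9.5 kcal/mol, is lower than that for the methoxymethyl member, 14.0 kcal/mol. On the size of the effect, the blind forecast of 1.5 kcal/mol for the gap by which the trifluoromethoxy member would lie below the other, both barriers taken in electronic energy above the separated molecules at ωB97M-V/def2-TZVP//B3LYP-D3(BJ)/def2-SVP in the gas phase, came out 3.0 kcal/mol too small. Set side by side in the calculation, the barrier in electronic energy above the separated molecules at ωB97M-V/def2-TZVP//B3LYP-D3(BJ)/def2-SVP in the gas phase of the trifluoromethoxy member lies 4.5 kcal/mol below that of the methoxymethyl member.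

Turning to the transition states, the bond at the chain-bearing carbon C6 is O7-C6. Bond orders are Wiberg bond orders in the IAO basis, at B3LYP-D3(BJ)/def2-SVP. For this bond and for the progress of both, the two members are about the same in the O7-C6 distance, the share of its change in bond order that C8-C3 has made and the share of its change in bond order that O7-C6 has made, all at the transition state. The optimised structures have 2.12 Å for C8-C3 and 2.18 Å for O7-C6 at the transition state of the trifluoromethoxy member, and 2.16 Å for C8-C3 and 2.21 Å for O7-C6 at the transition state of the methoxymethyl member. At the terminal carbon C3, C8-C3 at the transition state of the methoxymethyl member, 2.16 Å, is longer than that bond at the transition state of the trifluoromethoxy member, 2.12 Å. The transition state is early in both members.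

At the end of the step, the reaction energy in electronic energy between the separate, relaxed molecules of the two sides at ωB97M-V/def2-TZVP//B3LYP-D3(BJ)/def2-SVP in the gas phase for the methoxymethyl member, -50.9 kcal/mol, is higher than that for the trifluoromethoxy member, -53.4 kcal/mol. For comparison, the barrier in electronic energy above the separated molecules at B3LYP-D3(BJ)/def2-SVP in the gas phase for the trifluoromethoxy member, 4.3 kcal/mol, is lower than that for the methoxymethyl member, 8.9 kcal/mol.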